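Look first at what is drawn. The diene `CS(=O)(=O)[C:2]([CH:7]=[CH2:4])=[CH2:9]` has a methylsulfonyl group on C2, an inner carbon of the chain. C9 is the methylene end joined directly to C2, and C7 stands on the other side of C2, with C4 as the second methylene end beyond it. The alkene `N#C/[CH:8]=[CH:1]/C#N` has just two reacting carbons, C8 and C1, and each bears one cyano group, drawn trans across the double bond. The sulfonyl group therefore sits right beside C9, one of the carbons that must bond, while C7 lies between C2 and the other such carbon, C4.

Now the bonds. C4-C8 forms and C9-C1 forms. C8-C1 drops to a single bond, C4-C7 drops to a single bond, C2-C9 drops to a single bond, and C7-C2 rises to a double bond. The product `CS(=O)(=O)[C:2]1=[CH:7][CH2:4][C@@H:8](C#N)[C@H:1](C#N)[CH2:9]1` keeps the sulfonyl group on a ring double bond, with a cyano group on each of C8 and C1.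

The calculation holds two rival paths, path 1 and path 2. Both start from these two molecules, both make these same two bonds, and both give this same labelled product: `CS(=O)(=O)[C:2]([CH:7]=[CH2:4])=[CH2:9].N#C/[CH:8]=[CH:1]/C#N>>CS(=O)(=O)[C:2]1=[CH:7][CH2:4][C@@H:8](C#N)[C@H:1](C#N)[CH2:9]1`. On each, the reacting atoms form a ring of six atoms at the transition state. The drawn bonds give no way of telling the paths apart. How far apart, then, do their barriers lie?

The forecaster reasoned that the sulfonyl group on the diene would make the pairing with this alkene a poor one, and that this would affect both paths alike. The forecaster thought that two things might still differ between the transition states. One difference might be the turn of the methylsulfonyl group about its bond to C2, toward the forming C9-C1 bond or away from it. Another might be which of the two new bonds would be further along. The forecaster judged that neither would count for much. The forecaster expected that the two barriers would lie on top of each other, with a gap too slight to call a winner.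

The level is ωB97M-V/def2-TZVP//B3LYP-D3(BJ)/def2-SVP in the gas phase and the energies are given in electronic energy, unless something else is named; a barrier is counted from the separated molecules. Concerning the two barriers, the blind forecast that the two barriers would come out about the same does not hold: the barrier in electronic energy above the separated molecules at ωB97M-V/def2-TZVP//B3LYP-D3(BJ)/def2-SVP in the gas phase on path 2, 16.3 kcal/mol, is higher than that on path 1, 15.2 kcal/mol. The blind forecast of 0.5 kcal/mol for the gap between the two barriers in electronic energy above the separated molecules at ωB97M-V/def2-TZVP//B3LYP-D3(BJ)/def2-SVP in the gas phase came out 0.6 kcal/mol too small.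

Side by side, the barrier in electronic energy above the separated molecules at ωB97M-V/def2-TZVP//B3LYP-D3(BJ)/def2-SVP in the gas phase of path 1 lies 1.1 kcal/mol below that of path 2, and path 1 is favoured over path 2, of the paths computed. For a second reading of the barriers, the barrier in electronic energy above the separated molecules at B3LYP-D3(BJ)/def2-SVP in the gas phase on path 2, 10.2 kcal/mol, and that on path 1, 9.6 kcal/mol, are about the same. The reaction energies give a check at the other end of the paths. Each path ends at `CS(=O)(=O)C1=CC[C@@H](C#N)[C@H](C#N)C1`, and the reaction energy in electronic energy between the separate, relaxed molecules of the two sides at ωB97M-V/def2-TZVP//B3LYP-D3(BJ)/def2-SVP in the gas phase on path 2, -51.4 kcal/mol, and that on path 1, -51.5 kcal/mol, are about the same.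

What do the transition states themselves look like? The bond orders are of Wiberg's kind, in the IAO basis, at B3LYP-D3(BJ)/def2-SVP. The optimised structures show lengths of 2.30 Å for C4-C8 and 2.23 Å for C9-C1 at the transition state of path 2, and lengths of 2.24 Å for C4-C8 and 2.28 Å for C9-C1 at the transition state of path 1. C9-C1 and C4-C8 are about equally far along at the transition state of path 2, and C4-C8 and C9-C1 are about equally far along at the transition state of path 1. As for the position along the path, the transition state is early in both paths. The two paths are about the same in the mean share of their change in bond order that the two forming bonds have made and the synchronicity, all at the transition state.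

The two structures part in their individual lengths. Bond by bond, C4-C8 at the transition state of path 2, 2.30 Å, is longer than that bond at the transition state of path 1, 2.24 Å, and C9-C1 at the transition state of path 2, 2.23 Å, is shorter than that bond at the transition state of path 1, 2.28 Å. Within each structure, C9-C1 at the transition state of path 2, 2.23 Å, is shorter than C4-C8, 2.30 Å, while C4-C8 at the transition state of path 1, 2.24 Å, is shorter than C9-C1, 2.28 Å.

Does the C4-C8 distance at the transition state go along with the barrier here?

In this pair the lower barrier in electronic energy above the separated molecules at ωB97M-V/def2-TZVP//B3LYP-D3(BJ)/def2-SVP in the gas phase goes with the shorter C4-C8 distance at the transition state.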